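`C/[N:2]=[N+:6](\C)[N-:8]C(=O)C(F)F.Cl[C:4]#[CH:9]>>C[N:2]1[N:6](C)[N:8](C(=O)C(F)F)[C:4](Cl)=[CH:9]1`

`C/[N:2]=[N+:6](\C)[N-:8]C(=O)CC#N.Cl[C:4]#[CH:9]>>C[N:2]1[N:6](C)[N:8](C(=O)CC#N)[C:4](Cl)=[CH:9]1`

Taken from left to right as drawn, each of the two reactions is a 1,3-dipolar cycloaddition of an azimine to an alkyne.

The difluoromethyl member carries a difluoromethyl group where the cyanomethyl member carries a cyanomethyl group, and that is the one change between the two reactions. On the left-hand side of each reaction stand two molecules. One is the azimine, a chain of N2, N6 and N8 with a methyl group on N2, a methyl group on N6 and an acyl group on N8; N2 and N6 are joined by a double bond, N6 bears a positive formal charge and N8 a negative one. The other is the alkyne, in which C4 bears chlorine and C9 bears hydrogen. On the right-hand side stands one molecule, with a ring of five atoms: N2, N6, N8, C4 and C9. Two bonds form, N2-C9 and N8-C4, and they close the ring. No bond drawn on the left-hand side is gone from the right-hand side: N2-N6 drops to a single bond, the triple bond C9-C4 is a double bond in the ring, and the ring bears no formal charges. On both sides the changed group is bonded to the carbonyl carbon of the acyl group, separated by that carbon from N8.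

Neither the kind of energy nor the medium changes: each number is an electronic reaction energy in the gas phase; right-hand side less left-hand side, taken between the separate, relaxed molecules of the two sides: that is either member's reaction energy; reaction energies are ranked with their signs, the more negative being the lower, and not ranked at 1.0 kcal/mol or less apart; the same structures, those optimised at B3LYP-D3(BJ)/def2-SVP, are used at both levels. At M06-2X/def2-TZVP the reaction energy of the difluoromethyl member is -60.3 kcal/mol and that of the cyanomethyl member -59.5 kcal/mol, 0.8 kcal/mol from each other: no lower member is named. The difluoromethyl member's reaction energy at ωB97M-V/def2-TZVP amounts to -63.7 kcal/mol, the cyanomethyl member's to -62.6 kcal/mol, so that the difluoromethyl member lies 1.1 kcal/mol lower. Run the cyanomethyl member's reaction forwards and the difluoromethyl member's backwards, on paper: the energy of that exchange is the cyanomethyl member's reaction energy less the difluoromethyl member's. The step from M06-2X/def2-TZVP to ωB97M-V/def2-TZVP changes the reaction energy of the difluoromethyl member by -3.4 kcal/mol and that of the cyanomethyl member by -3.1 kcal/mol: the difference goes from +0.8 kcal/mol to +1.1 kcal/mol, a change of 0.3 kcal/mol. The count for this class covers 570 pairs built from 377 reactions: by size, reaction energies shift by 2.8 kcal/mol in the median and differences change by 0.3 kcal/mol; eight in ten differences change by no more than 0.7 kcal/mol; a lower member can be named at M06-2X/def2-TZVP in 473 pairs: at ωB97M-V/def2-TZVP the same member is lower in 444, the other in none, and the call is too close in 29; the pairs counted for the class include this pair. If a further pair from the class is to be judged, take the difference at ωB97M-V/def2-TZVP to be its value at M06-2X/def2-TZVP: within 0.7 kcal/mol of that value eight times out of ten; in 444 of the 473 ranked pairs the lower member stays the same; a difference changes by 0.3 kcal/mol in the median, a reaction energy on its own shifts by 2.8 kcal/mol: at least twice as much; what is measured is the change of level, not the error of either level. In this pair the difference changes by 0.3 kcal/mol, within the rule's 0.7 kcal/mol; the call is too close at M06-2X/def2-TZVP; at ωB97M-V/def2-TZVP the lower reaction energy belongs to the difluoromethyl member.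

How often such an estimate holds was counted on some computed cases of the class; for further cases it may hold less often.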